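A: Look at `C1CC([CH2:6]/[CH:3]=[CH:8]\[CH:7]=[CH2:5])C1`. C6 is a methylene carbon that carries H6 and a cyclobutyl ring, and it is bonded to C3. C3 and C8 share a double bond, C8 is joined to C7 by a single bond, and C7 and C5 share a second double bond, with C5 as the methylene end of the chain.

B: And the arrangement across C3-C8?

A: Cis, as drawn: C6 and C7 stand on one side of that double bond. The five carbons C6, C3, C8, C7 and C5 form one open chain, with H6 on one end of it and the bare methylene on the other.

B: Which bonds must change, then?

A: H6 moves from one end of the chain to the other, as in `C1CC([CH2:6]/[CH:3]=[CH:8]\[CH:7]=[CH2:5])C1>>C1CC(/[CH:6]=[CH:3]/[CH:8]=[CH:7]\[CH3:5])C1`. H6-C6 breaks and H6-C5 forms. C6-C3 rises to a double bond, and C3-C8 drops to a single bond. C8-C7 rises to a double bond, and C7-C5 drops to a single bond.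

B: Where does the fork lie, if both paths change the same bonds?

A: In the arrangement around C6-C3. The EZ-alkenes path ends at `[CH3:5]/[CH:7]=[CH:8]\[CH:3]=[CH:6]\C1CCC1`, where the ring and C8 lie trans across C6-C3. The ZZ-alkenes path ends at `[CH3:5]/[CH:7]=[CH:8]\[CH:3]=[CH:6]/C1CCC1`, where they lie cis across it. In both products, C3 and C5 lie cis across C8-C7.

B: What would one expect from the structures alone?

A: The forecaster reasoned that the cyclobutyl group would take an outside position at C6 on the EZ-alkenes path. It reasoned that on the ZZ-alkenes path the ring would have to sit inside and press against the hydrogens of C5 and the hydrogen on C7, but it was mistaken about that last hydrogen, which points outward when the chain curls to transfer H6. The forecaster judged that this inside position would cost real energy. The forecaster assumed that the reactant could start from one relaxed conformer for both paths, so that the penalty would fall entirely on the barrier. The forecaster expected that the EZ-alkenes path would lie clearly below the other. For the energies, barriers are counted from the reactant at its lowest located minimum; unless something else is named they are given in electronic energy, in the gas phase, at ωB97M-V/def2-TZVP//B3LYP-D3(BJ)/def2-SVP. On the order of the two paths, the blind forecast that the EZ-alkenes path would have the lower barrier holds: the barrier in electronic energy above the reactant at its lowest located minimum at ωB97M-V/def2-TZVP//B3LYP-D3(BJ)/def2-SVP in the gas phase on the EZ-alkenes path, 38.5 kcal/mol, is lower than that on the ZZ-alkenes path, 39.9 kcal/mol.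

B: And the size of the gap?

A: The blind forecast of 2.5 kcal/mol for the gap by which the EZ-alkenes path would lie below the other, both barriers taken in electronic energy above the reactant at its lowest located minimum at ωB97M-V/def2-TZVP//B3LYP-D3(BJ)/def2-SVP in the gas phase, came out 1.1 kcal/mol too large, which counts as a hit.

B: Now the transition states. Each one has H6 in transit between C6 and C5. Where do they stand on the path?

A: By bond order is meant the Wiberg bond order in the IAO basis, at B3LYP-D3(BJ)/def2-SVP. The transition state is central in both paths.

B: Take the EZ-alkenes path. How is H6 held at its saddle point?

A: H6 is shared by the two carbons: H6-C5 at the EZ-alkenes transition state, 1.45 Å, and H6-C6, 1.44 Å, are about the same. H6-C6 and H6-C5 are about equally far along at the EZ-alkenes transition state.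

B: And on the ZZ-alkenes path?

A: The optimised structure again has H6 shared by C6 and C5: H6-C5 at the ZZ-alkenes transition state, 1.43 Å, and H6-C6, 1.44 Å, are about the same. At the ZZ-alkenes transition state, H6-C6 and H6-C5 are about equally far along.

B: Lay the two saddle points side by side on the hydrogen transfer.

A: The two paths are about the same in the H6-C5 distance, the H6-C6 distance, the share of its change in bond order that H6-C5 has made and the share of its change in bond order that H6-C6 has made, all at the transition state.

B: Both paths leave the one reactant, and the two products differ in the arrangement across C6-C3. What do the two reactions come to overall?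

A: For the two products, the reaction energy in electronic energy between the separate, relaxed molecules of the two sides at ωB97M-V/def2-TZVP//B3LYP-D3(BJ)/def2-SVP in the gas phase on the ZZ-alkenes path, -1.2 kcal/mol, is higher than that on the EZ-alkenes path, -2.6 kcal/mol.

B: Now the verdict on the two barriers.

A: The barrier in electronic energy above the reactant at its lowest located minimum at ωB97M-V/def2-TZVP//B3LYP-D3(BJ)/def2-SVP in the gas phase of the ZZ-alkenes path lies 1.4 kcal/mol above that of the EZ-alkenes path. The EZ-alkenes path is favoured over the ZZ-alkenes path, of the paths computed.

B: And the method behind the geometries, what does it give for the two barriers?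

A: With that method, the barrier in electronic energy above the reactant at its lowest located minimum at B3LYP-D3(BJ)/def2-SVP in the gas phase on the ZZ-alkenes path, 36.5 kcal/mol, is higher than that on the EZ-alkenes path, 35.0 kcal/mol.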